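What has to happen to the bonds in `O=[S@@:5](c1ccccc1)[O:7][CH2:3][CH:2]=[CH2:4]>>O=[S@:5](c1ccccc1)([CH2:4][CH:2]=[CH2:3])=[O:7]`?

C4-S5 has to be made and C3-O7 has to be broken. As drawn, from left to right, this step is a [2,3] rearrangement of an allyl sulfinate to an allyl sulfone. The molecule on the left is allyl benzenesulfinate. Its sulfur, S5, carries three groups: the phenyl ring, an unlabelled oxygen drawn with a double bond, and O7, drawn with a single bond. O7 links S5 to the allyl chain at C3, a methylene carbon. C3 is bonded to C2, a carbon with one hydrogen, and C2 is joined by a double bond to C4, the methylene end of the chain. The molecule on the right is allyl phenyl sulfone. Here S5 carries four groups: the phenyl ring, the unlabelled oxygen, O7 and C4. S5 is now the one partner of O7, and O7-S5 rises to a double bond. The chain hangs from S5 by C4 in place of C3. C4-C2 drops to a single bond, C2-C3 rises to a double bond, and C3 is the methylene end of the new allyl group. At the transition state, the reacting atoms S5, O7, C3, C2 and C4 form a ring of five atoms.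

Reaction energies are differences between the reactant and the product, each at its lowest located minimum; one set of geometries, optimised at B3LYP-D3(BJ)/def2-SVP, serves both levels; all energies are electronic energies in the gas phase. For this step the calculation gives a reaction energy of 0.4 kcal/mol at B3LYP-D3(BJ)/def2-SVP and of -13.6 kcal/mol at ωB97M-V/def2-TZVP; that is a shift of -14.0 kcal/mol; so the reaction energy changes sign with the level. Among the 97 steps counted for this class, the median shift is -14.6 kcal/mol and eight of ten fall between -15.5 kcal/mol and -13.5 kcal/mol; this step is among those counted and lies inside that span. Given a further step of the class, the estimate of the reaction energy at ωB97M-V/def2-TZVP is the value at B3LYP-D3(BJ)/def2-SVP less 14.6 kcal/mol, allowing 1.1 kcal/mol, that span's farthest reach from its median; such a margin covers the move from one level to the other and says nothing of the error left at the second. For this step the rule yields 0.4 kcal/mol less 14.6 kcal/mol, that is -14.2 kcal/mol; at ωB97M-V/def2-TZVP the calculation gives -13.6 kcal/mol; the difference, 0.6 kcal/mol, is inside the margin.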